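`C=CC[N+:1](=[CH2:2])[O-:9].COC[CH:7]=[CH2:4]>>C=CC[N:1]1[CH2:2][C@@H:7](COC)[CH2:4][O:9]1`

`C=CC[N+:1](=[CH2:2])[O-:9].C1CC1[CH:7]=[CH2:4]>>C=CC[N:1]1[CH2:2][C@H:7](C2CC2)[CH2:4][O:9]1`

The pair shown is made of two reactions of a single class: each time, from left to right as drawn, a 1,3-dipolar cycloaddition of a nitrone to an alkene.

Both reactions start from the same nitrone, `C=CC[N+:1](=[CH2:2])[O-:9]`, in which N1 carries the allyl group and the positive charge, is double-bonded to the methylene carbon C2, and is single-bonded to O9, which carries the negative charge. That is one of the two molecules on each left-hand side. The other is a terminal alkene with the double bond C7-C4, where C4 is the methylene end and C7 carries one hydrogen and the group that varies: `[CH2:4]=[CH:7]COC` in the methoxymethyl member, `[CH2:4]=[CH:7]C1CC1` in the cyclopropyl member. Each right-hand side is a single neutral molecule with a five-membered ring of N1, C2, C7, C4 and O9: `C=CC[N:1]1[CH2:2][C@@H:7](COC)[CH2:4][O:9]1` in the methoxymethyl member, `C=CC[N:1]1[CH2:2][C@H:7](C2CC2)[CH2:4][O:9]1` in the cyclopropyl member. Two bonds are new in both: C2-C7 forms and O9-C4 forms. C2-N1 drops to a single bond, C7-C4 drops to a single bond, and the charges on N1 and O9 are gone. The one group that changes is the substituent on C7, methoxymethyl in one member and cyclopropyl in the other. On each side of both reactions it sits on C7 itself, an atom whose bonds change.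

The level B3LYP-D3(BJ)/def2-SVP and the gas phase are common to the four reaction energies; the four numbers rest on the structures optimised at B3LYP-D3(BJ)/def2-SVP, on which the harmonic frequencies are computed at the same level; lower means more negative or less positive, and a lower member is named only where the two differ by more than 1.0 kcal/mol; right-hand side less left-hand side, taken between the separate, relaxed molecules of the two sides: that is either member's reaction energy; in the free energies the temperature is 298.15 K and each molecule is an ideal gas at 1 atm; two molecules end as one in both reactions: translation and rotation are given up for vibration, a loss of entropy that the free energy counts and the electronic energy does not.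

The reaction energies in electronic energy are -32.4 kcal/mol (the methoxymethyl member) and -29.3 kcal/mol (the cyclopropyl member): a difference of 3.1 kcal/mol, and the methoxymethyl member lies lower.

In free energy the reaction energy of the methoxymethyl member is -14.8 kcal/mol and that of the cyclopropyl member -11.7 kcal/mol; the two differ by 3.1 kcal/mol, with the methoxymethyl member the lower.

The difference, the cyclopropyl member's reaction energy less the methoxymethyl member's, is what a formal exchange would cost or give: the cyclopropyl member's reaction forwards together with the methoxymethyl member's backwards.

From electronic energy to free energy, +17.6 kcal/mol is the shift of the methoxymethyl member's reaction energy and +17.6 kcal/mol that of the cyclopropyl member's; the difference is +3.1 kcal/mol both times: unchanged to the tenth.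

Within the class (542 counted pairs from 654 reactions), a reaction energy shifts by 17.4 kcal/mol in the median, a difference by 0.5 kcal/mol (sizes only); eight in ten differences change by 1.0 kcal/mol at most; 389 pairs can be ranked in electronic energy, and in free energy the ranking is unchanged in 361, reversed in none and lost, as too close, in 28; the pairs counted for the class include this pair.

For one more pair from the class, no correction is applied: the difference in electronic energy is taken over in free energy, and eight times out of ten that misses by 1.0 kcal/mol or less; the lower member stays the lower in 361 of 389 pairs that can be ranked; for a single reaction energy the median shift is 17.4 kcal/mol: at least twice a difference's 0.5 kcal/mol; the accuracy of the harmonic treatment is not what these counts test.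

In this pair the difference is the same to the tenth at both settings, within the rule's 1.0 kcal/mol; in electronic energy as in free energy, the lower reaction energy belongs to the methoxymethyl member.

How often such an estimate holds was counted on some computed cases of the class; for further cases it may hold less often.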